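`CCO[C:8](=[O:7])[CH2:9][Si:6](C)(C)C>>CCO[C:8]([O:7][Si:6](C)(C)C)=[CH2:9]`

`C[Si:6](C)(C)[CH2:9][C:8](C1CC1)=[O:7]>>C[Si:6](C)(C)[O:7][C:8](C1CC1)=[CH2:9]`

The two reactions drawn here belong to one class: read from left to right, each is a 1,3-shift of a silyl group from carbon to oxygen.

One change separates the two structures: the group on C8 is ethoxy in the ethoxy member and cyclopropyl in the cyclopropyl member. The rest of the drawing is shared. Each reactant carries a trimethylsilyl group, through Si6, on the methylene carbon C9, and C9 is bonded to the carbonyl carbon C8, with O7 as the carbonyl oxygen. The ethoxy member starts as an ethyl ester, the cyclopropyl member as a ketone with a three-membered ring on the carbonyl carbon. In both reactions Si6-O7 forms and Si6-C9 breaks, C8-O7 drops to a single bond and C9-C8 rises to a double bond. The varied group sits directly on C8, an atom bonded to both O7 and C9: it is attached through the ethoxy oxygen in one member and through a ring carbon in the other. That group stays as drawn from left to right. The ethoxy member ends as a silyl ketene acetal and the cyclopropyl member as a silyl enol ether, each with a terminal methylene at C9 and a trimethylsilyl group on O7.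

The barriers are told in electronic energy, in the gas phase; two barriers that lie 1.0 kcal/mol or less apart count as too close to call; no structure is optimised anew for either level: the geometries are those of B3LYP-D3(BJ)/def2-SVP; the zero of both barriers is the reactant at its lowest located minimum.

At B3LYP-D3(BJ)/def2-SVP the calculation gives 40.0 kcal/mol for the ethoxy member and 34.1 kcal/mol for the cyclopropyl member; the cyclopropyl member's is the lower by 5.9 kcal/mol.

For the ethoxy member the barrier at B3LYP-D3(BJ)/def2-TZVP is 38.4 kcal/mol, for the cyclopropyl member it is 32.9 kcal/mol: the two lie 5.5 kcal/mol apart, and the cyclopropyl member has the lower barrier.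

The barriers move by -1.6 kcal/mol for the ethoxy member and by -1.2 kcal/mol for the cyclopropyl member between B3LYP-D3(BJ)/def2-SVP and B3LYP-D3(BJ)/def2-TZVP; the gap, the cyclopropyl member's barrier less the ethoxy member's, goes from -5.9 kcal/mol to -5.5 kcal/mol: a move of 0.4 kcal/mol.

Across 196 counted pairs of 185 reactions in this class, 1.6 kcal/mol is the median size of a barrier's move and 0.4 kcal/mol that of a gap's; eight of ten gaps move by 0.7 kcal/mol or less; counted over the 127 pairs whose gap is called at B3LYP-D3(BJ)/def2-SVP: the same order at B3LYP-D3(BJ)/def2-TZVP in 115, the other order in none, too close to call in 12; this pair is one of those counted.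

As for a further pair of this class, the gap at B3LYP-D3(BJ)/def2-SVP carries over to B3LYP-D3(BJ)/def2-TZVP as it is, within 0.7 kcal/mol in eight cases of ten; a single barrier is another matter: its median move, 1.6 kcal/mol, is at least twice the gap's, 0.4 kcal/mol; the 0.7 kcal/mol comes from the spread of the gaps' moves and holds nothing of the error of either level.

Here the gap moves by 0.4 kcal/mol and so lies within the 0.7 kcal/mol that eight of ten keep; the cyclopropyl member has the lower barrier at B3LYP-D3(BJ)/def2-SVP and at B3LYP-D3(BJ)/def2-TZVP alike: the order holds.

How often such an estimate holds was counted on some computed cases of the class; for further cases it may hold less often.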